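Take the drawing and look at once at what sits on and next to the reacting atoms: `Fc1cc(F)cc(-c2cc[n:2]cc2)c1.C[C:4](=[O:8])[O:1][OH:3]>>Fc1cc(F)cc(-c2cc[n+:2]([O-:3])cc2)c1.C[C:4]([OH:8])=[O:1]`. As drawn, from left to right, this step is an oxidation of a pyridine at nitrogen to its N-oxide by a peracid.

What stands next to N2? Two ring carbons, each with one hydrogen, in a six-membered pyridine ring, and N2 carries no further atom. Across the ring from N2, at the para carbon, a phenyl ring is attached, and that phenyl ring bears two fluorine atoms, each meta to the bond between the two rings.

Now the partner. In the peracid, a methyl group stands on C4, and C4 bears O8 by a double bond and O1 by a single bond. O1 is joined to O3 in the peroxide link, and O3 carries H3. Which of the three oxygen atoms of the peracid ends up on N2? The terminal one, O3.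

Which bonds does the drawing change? N2-O3 forms, and O3-O1 breaks. H3 changes its oxygen: O3-H3 breaks and H3-O8 forms. At C4, O1-C4 rises to a double bond and C4-O8 drops to a single bond.

And what is new in the products? The ring product has a formal plus charge on N2 and a formal minus charge on O3, and O3 is bonded to N2 alone. The other product is acetic acid, with the former H3 on its hydroxyl oxygen O8 and with O1 as its carbonyl oxygen.

The two barriers are taken from the separated molecules; one level serves throughout, B3LYP-D3(BJ)/def2-SVP, for geometries and harmonic frequencies too; free energies are for ideal gases at 1 atm each, 298.15 K; in this class two molecules meet at the saddle point. To the electronic barrier are added the changes in zero-point energy and thermal enthalpy and the entropy term, which is minus the temperature times the change in entropy. A barrier of 22.9 kcal/mol in free energy stands beside this step's electronic barrier of 13.0 kcal/mol: the correction is +9.9 kcal/mol. At the saddle point the two partners travel and tumble as one body; the free motion that is lost shows in the entropy term, +10.2 kcal/mol by itself. In the 58 steps counted for this class the median correction is +10.2 kcal/mol, four in five from +9.7 kcal/mol to +12.4 kcal/mol; this step's correction lies inside that range. An estimate for a further step of the class: its electronic barrier and 10.2 kcal/mol on top, give or take 2.2 kcal/mol; at least four counted steps in five bear that out. Checked on this step itself: 23.2 kcal/mol from the rule, 22.9 kcal/mol from the calculation, a distance of 0.3 kcal/mol, inside the margin.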